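A diazo group and a ketone carbonyl stand side by side in the reactant, and a methylene group carrying a pyridine ring stands on the other side of that carbonyl: `O=[C:5]([CH:8]=[N+:2]=[N-:9])[CH2:3]c1cccnc1>>[N:9]#[N:2].O=[C:5]=[CH:8][CH2:3]c1cccnc1`.

The step drawn here, read from left to right, is a Wolff rearrangement.

Which atom carries what in the reactant `O=[C:5]([CH:8]=[N+:2]=[N-:9])[CH2:3]c1cccnc1`? C8 bears one hydrogen and is double-bonded to N2, which has the formal positive charge. N2 is double-bonded to N9, which has the formal negative charge. C5 bears the carbonyl oxygen and is singly bonded to both C8 and C3. C3 is the methylene carbon, and its remaining carbon neighbour is a ring carbon of the pyridine, one atom removed from the ring nitrogen.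

Which bonds change? C8-N2 breaks, and N2 and N9 leave as uncharged dinitrogen `N#N`, drawn with a triple bond. C3-C5 breaks and C3-C8 forms: C3, with its pyridine ring, passes from C5 to C8. C5-C8 rises to a double bond.

What does the other product look like? In the ketene `O=[C:5]=[CH:8][CH2:3]c1cccnc1`, C5 is bonded to two atoms alone, the oxygen and C8, each by a double bond, and C8 now bears C3.

Every structure stays as optimised in the gas phase; a solvent model changes the energy alone; one level serves throughout, B3LYP-D3(BJ)/def2-SVP, and the energies are electronic; a barrier is counted from the reactant at its lowest located minimum.

For this step a barrier of 43.1 kcal/mol in a conductor-like polarizable continuum model of acetonitrile stands beside one of 43.7 kcal/mol in the SMD (solvation model based on density) continuum model of acetonitrile, a shift of +0.6 kcal/mol with the change of model.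

Looking at all 110 counted steps of this class, eight of ten shifts lie from +0.3 kcal/mol to +0.8 kcal/mol, around a median of +0.6 kcal/mol; this step, itself counted, lies within that span.

With a further step of the class in view, add 0.6 kcal/mol to the value in the conductor-like model of acetonitrile, and the result estimates that step's barrier in the SMD model of acetonitrile, plus or minus 0.3 kcal/mol (so far does the span reach from its median); no error of a continuum model is in that margin, only the spread of the shift.

Put to this step, the rule gives 43.1 kcal/mol plus 0.6 kcal/mol, or 43.7 kcal/mol: to the tenth the barrier computed in the SMD model of acetonitrile; the barrier in the conductor-like model of acetonitrile, left as it is, lies 0.6 kcal/mol from the value computed in the SMD model of acetonitrile. On the same geometries the more reliable ωB97M-V/def2-TZVP puts this step's gas-phase barrier 9.6 kcal/mol lower than B3LYP-D3(BJ)/def2-SVP does.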